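I start with what is drawn. The reactant is `[H]/[N:3]=[CH:2]/O[NH2:9]`. C2 is a methine carbon. It carries an imine nitrogen, N3, by a double bond, and an oxygen by a single bond. That oxygen is bonded on to N9, an amino nitrogen that holds H9. N3 has one hydrogen of its own.

Now the product, `[O+](=[CH:2]/[NH2:3])/[NH-:9]`. The former H9 sits on N3, which has become an amino group. N9 keeps one hydrogen and bears a formal negative charge. The oxygen bears a formal positive charge and is drawn with a double bond to C2.

I commit to the bookkeeping. N9-H9 breaks. N3-H9 forms. C2-N3 drops to a single bond. One hydrogen moves from one nitrogen to the other, inside one molecule.

What path does H9 take? It bridges N9 and N3 while C2 and the oxygen link them on the other side. At the saddle point the reacting atoms form a ring of five atoms.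

I need a convention before any energy: what follows is electronic energy at B3LYP-D3(BJ)/def2-SVP in the gas phase wherever nothing else is named, with each barrier counted from the minimum at the reactant end of the path. The saddle point and both minima were optimised there. Every other level is a single point on those structures.

My questions are these. How high is the barrier? How does the number differ when the level is changed? What does the dispersion term do?

The dispersion term comes next: at B3LYP-D3(BJ)/def2-SVP, in electronic energy, the D3(BJ) dispersion term moves the barrier, counted from the minimum at the reactant end of the path, by 0.0 kcal/mol, which counts as about the same.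

Next I change level, and in electronic energy in the gas phase, the change from B3LYP-D3(BJ)/def2-SVP to M06-2X/def2-TZVP//B3LYP-D3(BJ)/def2-SVP raises the barrier, counted from the minimum at the reactant end of the path, by 2.3 kcal/mol.

One level remains, and in electronic energy in the gas phase, the change from B3LYP-D3(BJ)/def2-SVP to ωB97M-V/def2-TZVP//B3LYP-D3(BJ)/def2-SVP raises the barrier, counted from the minimum at the reactant end of the path, by 1.8 kcal/mol.

Now the barriers themselves, in that order of levels: with the saddle point and the minima on both sides kept as optimised at B3LYP-D3(BJ)/def2-SVP, the barrier in electronic energy above the minimum at the reactant end of the path in the gas phase comes to 30.9 kcal/mol at B3LYP-D3(BJ)/def2-SVP, 30.9 kcal/mol at B3LYP/def2-SVP, 33.2 kcal/mol at M06-2X/def2-TZVP and 32.7 kcal/mol at ωB97M-V/def2-TZVP.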